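How high is the barrier for the step `CC(C)(C)O[C@@:10](Oc1ccccc1)([N@H+:3](Cc1cccc(F)c1)CC1CCN(C(=O)c2ccc(Cl)c(Cl)c2)CC1)[O-:1].[nH:4]1[c:8](=[O:11])cccc1>>c1c(c(ccc1C(N1CCC(C[N:3]([C@:10](Oc2ccccc2)(OC(C)(C)C)[OH:1])Cc2cccc(c2)F)CC1)=O)Cl)Cl.c1cc[n:4][c:8](c1)[OH:11]`, and how far are the two bonds to hydrogen stretched at its transition state?

On a first look the forecaster thought of the pyridone as a shuttle with two working ends. It reasoned that N4-H4 would give its proton to O1 while O11 would accept H3 from N3. In the gas phase, separated charges on O1 and N3 should be very unfavourable. The forecaster argued that neutralising them should release a great deal of energy. From that release it inferred its value for the barrier. The lengths needed a closer look at the two protons. The alkoxide at O1 was thought to be by far the strongest base present. The forecaster judged the pyridone's nitrogen-hydrogen bond to be fairly acidic. H4 should therefore move first and stand close to O1 at the transition state. The forecaster reasoned that a negative charge developing on O11 should pull on H3. That second transfer should come behind the first, with H3 closer to N3 than to O11. The forecaster argued that the alkoxy and phenoxy groups on C10 should make N3 a poor base, which would keep this transfer from falling too far behind. It concluded with a figure for each of the two stretched bonds and for the barrier.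

Now for what the drawn structures themselves show. In the substrate C10 is bonded to O1, to N3, to a tert-butoxy oxygen and to a phenoxy oxygen. O1 carries a formal negative charge and N3 a formal positive one. H3 is bonded to N3, and H4 is bonded to N4 of the six-membered pyridone ring. In the products the former H4 is bonded to O1 and the former H3 is bonded to O11, and the ring is a hydroxypyridine. Two bonds form, O1-H4 and H3-O11, and two break, N3-H3 and N4-H4.

What happens here is a proton relay through 2-pyridone that turns a zwitterionic tetrahedral adduct into the neutral one.

Both energies and geometries were obtained with the neural network potential OrbMol v2. Energies are gas-phase electronic energy, measured from the path's first minimum; at the reactant end the molecules lie together as one complex.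

For the energy of the reaction, the calculation assigns the step a reaction energy of 2.7 kcal/mol, between the two end minima, the products lying together as one complex. At this level the step is uphill between those minima, so the forecaster's guess of a large release of energy did not hold. The climb to the transition state comes out as a barrier of 8.1 kcal/mol. The blind forecast of 3.0 kcal/mol for the barrier ended up 5.1 kcal/mol too low. Just one starting arrangement and conformer of the partners was followed.

Let us turn to the geometry. On the reactant side the two bonds that break show N3-H3 measuring 1.04 Å at the start of the path and an N4-H4 distance of 1.04 Å at the start of the path. On the product side the two new bonds show O1-H4 measuring 1.00 Å at the product end and an H3-O11 distance of 1.00 Å at the end of the path. For these two new bonds at the saddle point, H3-O11 in the transition state, 1.31 Å, is longer than O1-H4, 1.05 Å.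

The bond orders are Wiberg's, by GFN2-xTB. The same two bonds carry a bond order of 0.66 for O1-H4 in the transition state and a bond order of 0.35 for H3-O11. Around C10 the transition state has a bond order of 1.08 for C10-O1 and a bond order of 0.84 for N3-C10. The pyridone ring contributes a bond order of 1.29 for O11-C8.

Now to N3 and its proton. The optimised saddle point has a bond order of 0.54 for N3-H3 and an N3-H3 distance of 1.20 Å in the transition state. The forecast of 1.20 Å for N3-H3 was right to the printed digit.

That leaves the pyridone nitrogen, where the transition state has a bond order of 0.20 for N4-H4 and an N4-H4 distance of 1.52 Å at the saddle. The forecast of 1.35 Å for N4-H4 came out 0.17 Å too short. The potential was built to copy ωB97M-V with def2-TZVPD. The energy of the saddle point was lowered by three tenths of a kcal/mol, a shift fitted to DFT on like steps. Zero-point energy is missing from the electronic energies, while a hydrogen moves in this step.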